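The bonds that have to change in `CC(=O)N[C@H]1C[C@@H:1]2[CH:9]=[N:8][C@H:4]1[N:3]=[N:2]2>>CC(=O)N[C@H]1C[CH:1]=[CH:9][N:8]=[CH:4]1.[N:2]#[N:3]` are C1-N2 and N3-C4, which break, and C1-C9, N2-N3, C4-N8 and N8-C9, which keep their atoms and change order. No pair of atoms that stands apart in the reactant gets joined.

What does the cage look like before anything happens? In `CC(=O)N[C@H]1C[C@@H:1]2[CH:9]=[N:8][C@H:4]1[N:3]=[N:2]2` the two bridgeheads are C1 and C4, and each bears one hydrogen. Three bridges link them. One bridge is the pair N2 and N3, joined by a double bond, with N2 on C1 and N3 on C4. Another is the pair C9 and N8, also joined by a double bond, with C9 on C1 and N8 on C4. The remaining bridge is a methylene on C1 and, on C4, a carbon that carries the acetamide group. Any two bridges close a six-membered ring with the bridgeheads.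

Which ring carries the change? C1, N2, N3, C4, N8 and C9 make up one of those six-membered rings, and each of its six bonds stands among those named at the start. The two-carbon bridge lies outside that ring, and none of its bonds changes.

What leaves? C1-N2 and N3-C4 break, and N2 and N3 depart as `[N:2]#[N:3]`. N2-N3 rises to a triple bond.

What stays behind? The remaining atoms make up `CC(=O)N[C@@H]1[CH:4]=[N:8][CH:9]=[CH:1]C1`, a six-membered ring of C1, C9, N8, C4, the carbon with the acetamide group and the methylene. C1-C9 rises to a double bond. C4-N8 rises to a double bond. N8-C9 drops to a single bond. The ring now holds two double bonds, joined through N8-C9, and the acetamide group comes through untouched.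

How high does this step stand?

Energies are electronic, at B3LYP-D3(BJ)/def2-SVP; the barrier is counted from the minimum at the reactant end of the path; each number in a solvent rests on single points at the gas-phase geometries and is set against the gas phase; 0.5 kcal/mol or less counts as about the same. The calculation finds for this step a barrier of 7.4 kcal/mol in the gas phase. The conductor-like model raises the barrier by 1.9 kcal/mol in acetonitrile and raises it by 1.0 kcal/mol in toluene. SMD raises the barrier by 2.4 kcal/mol in acetonitrile and raises it by 1.2 kcal/mol in toluene. The conductor-like model and SMD lie within 0.5 kcal/mol of each other in the barrier, for each solvent.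

The charges are IAO charges. The labelled atoms as drawn are C1, N2, N3, C4, N8 and C9: at them C1-N2 and N3-C4 break, and C1-C9, N2-N3, C4-N8 and N8-C9 change order. Signs aside, the labelled atoms bear about as much charge at the transition state as at the reactant end of the path. In every 100 steps computed alike whose labelled atoms bear about as much charge, signs aside, at the transition state, acetonitrile in the conductor-like model lowers the barrier in 51, raises it in 16 and leaves it about the same in 33: this step belongs to the 16 with the higher barrier; in SMD acetonitrile raises this step's barrier.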